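`C[N:8]1CC[CH:2]([C:1]#N)[CH2:7]1`

The bonds N8-C1, C2-C1 and N8-C7 are those to be made and broken in `C[N:8]1CC[CH:2]([C:1]#N)[CH2:7]1>>C[N:8](CC[CH:2]=[CH2:7])[C:1]#N`. This step is classed by the bonds that change in it: a carbon-nitrogen bond forms, a carbon-carbon bond breaks, a carbon-nitrogen bond breaks and a carbon-carbon single bond becomes a double bond; the other members are steps that start from one molecule, taken from two public data sets and computed anew, that share this pattern. Membership goes by the changing bonds and by which of them share an atom, not by what else the molecule bears; the largest member has 10 non-hydrogen atoms. The reactant, `C[N:8]1CC[CH:2]([C:1]#N)[CH2:7]1`, is a saturated five-membered ring that holds one nitrogen atom, N8, and four carbon atoms. N8 is a tertiary amine nitrogen: it bears a methyl group and two ring bonds, one to the methylene carbon C7 and the other to a two-carbon chain that runs on to C2. C7 links N8 to C2, a ring carbon with one hydrogen. C2 carries the cyano group, whose carbon is C1, triple-bonded to its nitrogen. In the step, N8-C1 forms and C2-C1 breaks. N8-C7 breaks too, which opens the ring, and C2-C7 rises to a double bond. At the saddle point the reacting atoms N8, C1, C2 and C7 form a ring of four atoms. The product, `[CH2:7]=[CH:2]CC[N:8](C)[C:1]#N`, is an open-chain cyanamide: N8 now bears the cyano group, and its four-carbon chain ends in the new double bond, with one hydrogen on C2 and two on the terminal carbon C7. Gas phase, electronic energies, barriers from the minimum at the reactant end of the path; the geometries come from B3LYP-D3(BJ)/def2-SVP. This step's barrier is 87.4 kcal/mol at B3LYP/def2-SVP and 85.8 kcal/mol at B3LYP-D3(BJ)/def2-SVP: it moves by -1.6 kcal/mol. The 419 steps of its class computed alike show -0.5 kcal/mol in the median for that change, eight of ten between -1.5 kcal/mol and +0.1 kcal/mol: this step lies under the lower end of that span. The class's median move is small, -0.5 kcal/mol, so it is the allowance that counts; what carries over to a next step computed alike is the barrier at B3LYP/def2-SVP plus the class's median, with an allowance of 1.0 kcal/mol, as an estimate of the barrier at B3LYP-D3(BJ)/def2-SVP: eight of ten or more of the counted steps lay inside. This step's own two misses: 1.6 kcal/mol with nothing added, 1.1 kcal/mol with the median added (86.9 kcal/mol against 85.8 kcal/mol); the second is outside the allowance. This step belongs to the 419 steps counted.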